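Two bonds have to break in `c1ccc([C:5]2=[CH:9][C@H:1]3O[C@@H:8]2[CH:6]=[CH:2]3)nc1>>o1[cH:8][cH:6][cH:2][cH:1]1.c1ccc([C:5]#[CH:9])nc1`: C8-C5 and C1-C9. No bond forms between atoms that were apart. The six-membered carbon ring runs C5, C9, C1, C2, C6, C8, and an oxygen bridges C1 and C8. C5 carries the pyridine ring, joined at the carbon next to the ring nitrogen. C5 and C9 share a double bond, and so do C6 and C2. With C8-C5 and C1-C9 broken, the oxygen, C1, C2, C6 and C8 make up a five-membered ring, and C5 and C9 leave with the pyridine ring. The rest is bookkeeping in the bonds that stay: C8-C6 rises to a double bond, C2-C1 rises to a double bond, C6-C2 drops to a single bond, and C9-C5 rises to a triple bond.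

As drawn, from left to right, this step is a retro-Diels-Alder loss of an alkyne from a 7-oxanorbornadiene to a furan.

How much does all that cost? The saddle point and the minima on both sides were optimised at B3LYP-D3(BJ)/def2-SVP, and every other level here is a single point on those structures. Energies are given in electronic energy at B3LYP-D3(BJ)/def2-SVP in the gas phase, unless something else is named, and a barrier is counted from the reactant at its lowest located minimum. For breaking C8-C5 and C1-C9, the calculation finds a barrier in electronic energy above the reactant at its lowest located minimum at B3LYP-D3(BJ)/def2-SVP in the gas phase that comes to 35.9 kcal/mol. Furan and the alkyne, as separate molecules, stand against the reactant with a reaction energy of 16.3 kcal/mol in electronic energy between the separate, relaxed molecules of the two sides at B3LYP-D3(BJ)/def2-SVP in the gas phase.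

I make molecules, and when a paper quotes a barrier I look for the level beside it. What do the other levels give for this saddle point?

Start with the basis set unchanged and another functional in its place. Here the step carries a barrier in electronic energy above the reactant at its lowest located minimum at PBE0-D3(BJ)/def2-SVP//B3LYP-D3(BJ)/def2-SVP in the gas phase that comes to 41.4 kcal/mol. The balance of the two sides comes out as a reaction energy of 25.4 kcal/mol in electronic energy between the separate, relaxed molecules of the two sides at PBE0-D3(BJ)/def2-SVP//B3LYP-D3(BJ)/def2-SVP in the gas phase. Set against B3LYP-D3(BJ)/def2-SVP, PBE0-D3(BJ)/def2-SVP//B3LYP-D3(BJ)/def2-SVP raises the barrier, counted from the reactant at its lowest located minimum, by 5.5 kcal/mol, both in electronic energy in the gas phase.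

Now the basis set changes as well. The remaining two levels share one and differ in functional, and I take them in turn.

The step now carries a barrier in electronic energy above the reactant at its lowest located minimum at ωB97X-D/def2-TZVP//B3LYP-D3(BJ)/def2-SVP in the gas phase that comes to 42.0 kcal/mol. For the two sides, the calculation has a reaction energy of 16.1 kcal/mol in electronic energy between the separate, relaxed molecules of the two sides at ωB97X-D/def2-TZVP//B3LYP-D3(BJ)/def2-SVP in the gas phase. Set against B3LYP-D3(BJ)/def2-SVP, ωB97X-D/def2-TZVP//B3LYP-D3(BJ)/def2-SVP raises the barrier, counted from the reactant at its lowest located minimum, by 6.1 kcal/mol, both in electronic energy in the gas phase.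

The last single point gives the step a barrier in electronic energy above the reactant at its lowest located minimum at ωB97M-V/def2-TZVP//B3LYP-D3(BJ)/def2-SVP in the gas phase that comes to 41.4 kcal/mol. The two sides stand apart with a reaction energy of 17.8 kcal/mol in electronic energy between the separate, relaxed molecules of the two sides at ωB97M-V/def2-TZVP//B3LYP-D3(BJ)/def2-SVP in the gas phase. Set against B3LYP-D3(BJ)/def2-SVP, ωB97M-V/def2-TZVP//B3LYP-D3(BJ)/def2-SVP raises the barrier, counted from the reactant at its lowest located minimum, by 5.4 kcal/mol, both in electronic energy in the gas phase.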